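Two bonds have to be made and one broken in `COC(C)(C)[C:9]#[CH:5].C[BH:6]C>>COC(C)(C)/[CH:9]=[CH:5]/[B:6](C)C`: C5-B6 and C9-H6 form, and B6-H6 breaks. You can read all of that off the labels, so start there and ask which molecules carry these atoms.

The alkyne `[CH:5]#[C:9]C(C)(C)OC` holds C5 and C9, joined by its triple bond. C5 stands at the end of the chain and bears one hydrogen. C9 bears no hydrogen; its other neighbour is a carbon that carries two methyl groups and a methoxy group, so the oxygen sits one atom away from C9. The borane `C[BH:6]C` holds B6, which carries two methyl groups and H6. Neither partner has a formal charge.

The step drawn here, read from left to right, is a hydroboration of an alkyne by a free monomeric borane, boron and hydrogen adding to one side over four centres.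

So where does each atom go? Take B6 and you find it on C5 in the product, the carbon with its own hydrogen. Take H6 and you find it on C9, the carbon next to the one with the methoxy group. What stays where it was? The two methyl groups stay on boron, and the methoxy group and the other two methyl groups stay on their carbon; none of the bonds to these groups is among those that change.

What do you get, then? The product is `COC(C)(C)/[CH:9]=[CH:5]/[B:6](C)C`. C5 now carries B6 and its hydrogen, and C9 carries the former H6 and the carbon with the methoxy group. Between C5 and C9 the drawing goes from a triple bond to a double bond. As drawn, the dimethylboryl group on C5 and the methoxy-bearing carbon on C9 stand trans across that double bond, and this places B6 and H6 on one side of it. Look once more at the reacting atoms: you have a hydrogen on C5, a carbon with three further substituents on C9, and two methyl groups on B6.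

Now follow the path from the saddle point down to both ends. How far have C5-B6, C9-H6 and B6-H6 come at that saddle point, and where does this step stand among its like?

Energies are electronic, at B3LYP-D3(BJ)/def2-SVP in the gas phase, counted from the complex of the two partners; how far a bond has come means the share made of its change in Wiberg bond order between the path's two ends. The barrier comes to 3.6 kcal/mol, the reaction energy to -50.1 kcal/mol. The saddle point in numbers: C5-B6 1.85 Å (bond order 0.47), C9-H6 1.98 Å (bond order 0.07) and B6-H6 1.23 Å (bond order 0.82). There the three forming and breaking bonds have come 21% of their way on the mean; in its class, 92 steps computed alike, the median is 28% and eight of ten lie between 21% and 34%: this step lies at the lower edge of that span, within a point of its end. Up to a reaction energy of -48.9 kcal/mol, their median, these steps make up the more downhill half, with saddle points at a median of 26%; the other half at 29%: 3 points apart, the more downhill half the less far along, but step by step the tie is weak (a correlation of +0.27 between reaction energy and progress; under +0.50): in this class the two halves do not part clearly; this step is of the more downhill half. Its class beside two others computed alike, in the order of their median reaction energies; each gives that median and the median of how far the bonds have come at the saddle points: this step's own class, 92 steps: -48.9 kcal/mol, 28%; 32 steps of the kind a 1,3-dipolar cycloaddition of a nitrone to a thiocarbonyl group: -15.2 kcal/mol, 34%; 237 steps of the kind a loss of carbon dioxide from a 1,3,4-oxathiazol-2-one to a nitrile sulfide: +8.3 kcal/mol, 62%. Within 7 points of the median of this step's class: there lie eight of ten or more of its steps, and so much a next step of the class has to allow for.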